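Look at the step on the board with me: `CC(C)/[CH:4]=[S+:2]/[O-:9].C/[CH:5]=[CH:1]/C>>CC(C)[C@@H:4]1[S:2][O:9][C@@H:1](C)[C@@H:5]1C`.

On seeing these structures, the forecaster thought that the two ends of the carbon-sulfur-oxygen chain should behave very differently. Before we follow that thought, let us give the step its name and its cast. As drawn, from left to right, this step is a 1,3-dipolar cycloaddition of a sulfine (a thiocarbonyl oxide) to an alkene. Partner A is `CC(C)/[CH:4]=[S+:2]/[O-:9]`, which bears S2, C4 and O9, and partner B is `C/[CH:5]=[CH:1]/C`, which bears C1 and C5.

Now read the drawing. C4 bears the isopropyl group and a double bond to S2, and S2 is also bonded to O9. S2 carries a formal positive charge and O9 a formal negative one. In partner B, C5 and C1 share the double bond, and each bears a methyl group. C4-C5 and O9-C1 form, so a five-membered ring closes from C4, S2, O9, C1 and C5. C4-S2 drops to a single bond, and C5-C1 drops to a single bond too.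

Which end should bite first? The forecaster reasoned that the carbon end was the softer and more polarisable one, and that it should engage the alkene first. The forecaster judged the oxygen end to be hard, and it expected the carbon-oxygen bond to trail behind. From this you would expect a markedly uneven saddle point, with the carbon-carbon distance much shorter than the carbon-oxygen distance.

How high should the climb be? The forecaster argued that the methyl groups would give the alkene no strong electronic push. It reasoned that the reaction would have to rely on the sulfine's own reactivity, and it judged the sulfine a rather tame dipole. And where should the saddle point sit on the path? The forecaster expected ring closure to be moderately exothermic, and it concluded that the transition state would be central.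

Now we turn to the calculation, and energies are given in electronic energy at B3LYP-D3(BJ)/def2-TZVP//B3LYP-D3(BJ)/def2-SVP in the gas phase, unless something else is named, and a barrier is counted from the separated molecules.

Start with what each partner has to pay on the way up. The 15.1 kcal/mol of electronic energy to distort partner A, the 8.7 kcal/mol of electronic energy to distort partner B and the electronic interaction energy of -15.1 kcal/mol between them add up to the barrier of 8.7 kcal/mol in electronic energy above the separated molecules at B3LYP-D3(BJ)/def2-SVP in the gas phase. Comparing the two partners, the electronic distortion energy of partner B at B3LYP-D3(BJ)/def2-SVP in the gas phase, 8.7 kcal/mol, is smaller than that of partner A, 15.1 kcal/mol.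

Next, put a medium around the molecules. Going from the gas phase to the SMD (solvation model based on density) continuum model of acetonitrile at B3LYP-D3(BJ)/def2-SVP, in electronic energy, raises the barrier, counted from the separated molecules, by 2.1 kcal/mol. For the other medium, going from the gas phase to the SMD (solvation model based on density) continuum model of toluene at B3LYP-D3(BJ)/def2-SVP, in electronic energy, raises the barrier, counted from the separated molecules, by 1.9 kcal/mol.

So what height do you get when you change the method? On the geometries optimised at B3LYP-D3(BJ)/def2-SVP, the saddle point's and those of the minima on both sides, the barrier in electronic energy above the separated molecules in the gas phase comes to 8.7 kcal/mol at B3LYP-D3(BJ)/def2-SVP, 20.0 kcal/mol at B3LYP/6-31G(d), 12.3 kcal/mol at M06-2X/6-31G(d), 16.4 kcal/mol at PBE0-D3(BJ)/def2-TZVP and 17.0 kcal/mol at B3LYP-D3(BJ)/def2-TZVP. The blind forecast of 22.0 kcal/mol for the barrier in electronic energy above the separated molecules at B3LYP-D3(BJ)/def2-TZVP//B3LYP-D3(BJ)/def2-SVP in the gas phase was 5.0 kcal/mol too high.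

What lies at the far end of the path? Next comes a -25.6 kcal/mol reaction energy in electronic energy between the separate, relaxed molecules of the two sides at B3LYP-D3(BJ)/def2-TZVP//B3LYP-D3(BJ)/def2-SVP in the gas phase.

Now go to the saddle point itself and take the new bonds one at a time. The optimised structure has C4-C5 measuring 2.21 Å at the transition state. The forecast of 2.20 Å for C4-C5 was 0.01 Å too short, which counts as a hit. Turn to the second new bond, where the same structure has O9-C1 measuring 2.23 Å. The forecast of 2.55 Å for O9-C1 was 0.32 Å too long. For scale, the finished ring has C4-C5 measuring 1.55 Å at the product end of the path and O9-C1 measuring 1.43 Å.

Lengths are one ruler; what about a second one? Here by bond order is meant the Wiberg bond order in the IAO basis, by charge the IAO charge, at B3LYP-D3(BJ)/def2-SVP. At the saddle point you read C4-C5 with a bond order of 0.39 at the transition state and O9-C1 with a bond order of 0.29. The same structure has C4-S2 with a bond order of 1.29, C5-C1 with a bond order of 1.50 and S2-O9 with a bond order of 1.14.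

And the charges on the atoms that meet? On the carbon of partner A, you read a charge of -0.36 e on C4 at the reactant end of the path and a charge of -0.27 e on C4 at the transition state. On the alkene side, you read a charge of -0.12 e on C1 at the reactant end of the path and a charge of -0.03 e on C1 at the transition state.

How far along is each new bond, then? C4-C5 has covered 39% of the way to its product bond order, and O9-C1 has covered 30% of the way to its product bond order. On average the two forming bonds stand at 34% of their change in bond order. The same structure has a synchronicity of 0.86 at the transition state. The blind forecast that the transition state would be central does not hold: the saddle point is early.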